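`C[C:5](=[O:2])[N:9](Cc1ccccc1)[SiH3:7]`

C5 carries a methyl group, is doubly bonded to O2 and is singly bonded to N9. N9 bears a benzyl group and a silyl group, and O2 has no other partner. The step as drawn is `C[C:5](=[O:2])[N:9](Cc1ccccc1)[SiH3:7]>>C/[C:5]([O:2][SiH3:7])=[N:9]\Cc1ccccc1`.

The step drawn here, read from left to right, is a 1,3-shift of a silyl group from nitrogen to oxygen.

Si7-O2 forms and Si7-N9 breaks, while N9-C5 rises to a double bond and C5-O2 drops to a single bond.

From these structures one would expect a cyclic arrangement with silicon bound to both N9 and O2. The forecaster reasoned that silicon would tolerate this expanded coordination well. It reasoned that a lone pair on O2 could feed into a low-lying antibonding orbital along the silicon-nitrogen bond. The barrier should therefore stay below that of a comparable carbon shift. The forecaster judged that the acute angle at silicon would still cost energy, and it expected weakened amide conjugation at the saddle point to add to that cost. For the overall balance, the forecaster reasoned that the product would gain a stronger silicon-oxygen bond in exchange for the silicon-nitrogen bond, while it assumed that the reactant would keep the amide conjugation. The forecaster judged that the bond-strength gain would outweigh that loss for a small silyl group.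

Unless something else is named, an energy here is an electronic energy at ωB97M-V/def2-TZVP on geometries from B3LYP-D3(BJ)/def2-SVP in the gas phase, and a barrier is counted from the reactant at its lowest located minimum.

For the saddle point, the calculation finds a barrier of 11.6 kcal/mol in electronic energy above the reactant at its lowest located minimum at ωB97M-V/def2-TZVP//B3LYP-D3(BJ)/def2-SVP in the gas phase. The blind forecast of 27.0 kcal/mol for the barrier in electronic energy above the reactant at its lowest located minimum at ωB97M-V/def2-TZVP//B3LYP-D3(BJ)/def2-SVP in the gas phase came out 15.4 kcal/mol too high.

The kind of energy comes next. With zero-point energy included, the step has a barrier of 11.1 kcal/mol in electronic energy with zero-point energy above the reactant at its lowest located minimum at ωB97M-V/def2-TZVP//B3LYP-D3(BJ)/def2-SVP in the gas phase. Enthalpy brings a barrier of 10.8 kcal/mol in enthalpy above the reactant at its lowest located minimum at ωB97M-V/def2-TZVP//B3LYP-D3(BJ)/def2-SVP in the gas phase. The harmonic treatment of free energy yields a barrier of 11.7 kcal/mol in free energy (harmonic, 1 atm) above the reactant at its lowest located minimum at ωB97M-V/def2-TZVP//B3LYP-D3(BJ)/def2-SVP in the gas phase. Handling the low modes after Grimme yields a barrier of 11.5 kcal/mol in free energy (low modes after Grimme, 1 atm) above the reactant at its lowest located minimum at ωB97M-V/def2-TZVP//B3LYP-D3(BJ)/def2-SVP in the gas phase.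

The standard state of a dissolved species is a fixed reference concentration, the counterpart of the reference pressure of a gas. On that footing, the harmonic treatment comes to a barrier of 11.7 kcal/mol in free energy (harmonic, 1 M) above the reactant at its lowest located minimum at ωB97M-V/def2-TZVP//B3LYP-D3(BJ)/def2-SVP in the gas phase. The low modes after Grimme give a barrier of 11.5 kcal/mol in free energy (low modes after Grimme, 1 M) above the reactant at its lowest located minimum at ωB97M-V/def2-TZVP//B3LYP-D3(BJ)/def2-SVP in the gas phase.

The start of the count is the remaining question. Taking the reactant end of the path as the start, the step has a barrier of 11.6 kcal/mol in electronic energy above the minimum at the reactant end of the path at ωB97M-V/def2-TZVP//B3LYP-D3(BJ)/def2-SVP in the gas phase.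

What remains is where the step leads. The path ends with a reaction energy in electronic energy between the minima at the two ends of the path at ωB97M-V/def2-TZVP//B3LYP-D3(BJ)/def2-SVP in the gas phase that comes to 4.5 kcal/mol. It also has a reaction energy in electronic energy between the minima at the two ends of the path at B3LYP-D3(BJ)/def2-SVP in the gas phase that comes to 6.8 kcal/mol. The two sides show a reaction energy in electronic energy between the separate, relaxed molecules of the two sides at ωB97M-V/def2-TZVP//B3LYP-D3(BJ)/def2-SVP in the gas phase that comes to 4.5 kcal/mol. The blind forecast of -4.0 kcal/mol for the reaction energy in electronic energy between the separate, relaxed molecules of the two sides at ωB97M-V/def2-TZVP//B3LYP-D3(BJ)/def2-SVP in the gas phase came out 8.5 kcal/mol too low.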